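I start with what is drawn. The first partner is `CC[CH:2]=[N+:9]=[N-:4]`: C2 carries an ethyl group and a hydrogen, and it is joined to N9, which is joined to the terminal N4. The second partner is `[CH:1]#[C:3]B(OC)OC`: C3 carries the dimethoxyboryl group, and C1 carries only a hydrogen. In the product `CC[C@H:2]1[N:9]=[N:4][CH:1]=[C:3]1B(OC)OC` these five atoms make one ring. C2-C3 forms. N4-C1 forms. C2-N9 drops to a single bond, and C1-C3 drops to a double bond. The boron stays on C3, next to the carbon with the ethyl group.

How high is the climb? The forecaster reasoned that the ethyl group would help the dipole a little. It reasoned that an alkyne should resist bending on the way to the saddle point, so the barrier was expected in the middle of the range for cycloadditions of this kind. For the reaction energy the forecaster argued that two pi bonds would be traded for two sigma bonds. It thought that boron in conjugation with the ring alkene would add to a strong release of energy.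

Now I need a convention. I fix it once: barriers are counted from the complex of the two partners; unless something else is named they are given in electronic energy, in the gas phase, at ωB97M-V/def2-TZVP//B3LYP-D3(BJ)/def2-SVP. For the climb itself I get a barrier in electronic energy above the complex of the two partners at ωB97M-V/def2-TZVP//B3LYP-D3(BJ)/def2-SVP in the gas phase that comes to 17.5 kcal/mol. On this height, the blind forecast of 14.0 kcal/mol for the barrier in electronic energy above the complex of the two partners at ωB97M-V/def2-TZVP//B3LYP-D3(BJ)/def2-SVP in the gas phase lies 3.5 kcal/mol under the calculated value. At the other end of the path lies a reaction energy in electronic energy between the minima at the two ends of the path at ωB97M-V/def2-TZVP//B3LYP-D3(BJ)/def2-SVP in the gas phase that comes to -49.6 kcal/mol. The blind forecast of -46.0 kcal/mol for the reaction energy in electronic energy between the minima at the two ends of the path at ωB97M-V/def2-TZVP//B3LYP-D3(BJ)/def2-SVP in the gas phase lies 3.6 kcal/mol over the calculated value.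

The same saddle point carries other numbers. I go through them one kind at a time. Zero-point energy comes next: going from electronic energy to electronic energy with zero-point energy at B3LYP-D3(BJ)/def2-SVP in the gas phase moves the barrier, counted from the complex of the two partners, by 0.4 kcal/mol, which counts as about the same. Then enthalpy: going from electronic energy to enthalpy at B3LYP-D3(BJ)/def2-SVP in the gas phase moves the barrier, counted from the complex of the two partners, by 0.7 kcal/mol, which counts as about the same. The free energy of activation is the free energy of the saddle point minus that of the starting point, with thermal and entropy terms included at a chosen temperature and standard state. In the harmonic treatment, going from electronic energy to free energy (harmonic, 1 atm) at B3LYP-D3(BJ)/def2-SVP in the gas phase raises the barrier, counted from the complex of the two partners, by 1.9 kcal/mol. With the low modes handled after Grimme, going from electronic energy to free energy (low modes after Grimme, 1 atm) at B3LYP-D3(BJ)/def2-SVP in the gas phase raises the barrier, counted from the complex of the two partners, by 1.4 kcal/mol. Last I change the standard state, and the calculation ends on a barrier in free energy (low modes after Grimme, 1 M) above the complex of the two partners at ωB97M-V/def2-TZVP//B3LYP-D3(BJ)/def2-SVP in the gas phase that comes to 19.0 kcal/mol.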